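Notes to self, for when I come back to this cycloaddition. Start at the reactant end, with the two partners side by side and every bond still as drawn: `CC(=O)[C:9]#[N+:2][O-:6]` and `CCOC(=O)[C:1]#[CH:8]`. In one partner C9 carries the acetyl group and is triply bonded to N2, which bears the formal positive charge; O6 sits on N2 with the formal negative charge. In the other partner C1 carries the ethyl ester group and is triply bonded to C8, the end of the alkyne that has the hydrogen. The product is `CCOC(=O)[c:1]1[c:9](C(C)=O)[n:2][o:6][cH:8]1`, a ring of five atoms in which the acetyl group and the ester group stand on neighbouring carbons, C9 and C1.

Bookkeeping from the drawings. C9-C1 forms and O6-C8 forms, so two new bonds close the ring. The triple bonds C9-N2 and C1-C8 end up as ring bonds of the product. The reacting atoms at the saddle point form a ring of five atoms: C9, N2, O6, C8, C1.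

Questions to carry along the path. Where in the stretch of bond change does the transition state lie? How high is it? Where does each of the two new bonds reach the midpoint of its change? Does the path have one stage or several?

Conventions, so that I do not mix things up when rereading: the charges are IAO charges and the bond orders are of Wiberg's kind, in the IAO basis. For the energies, barriers are counted from the complex of the two partners; unless something else is named they are given in electronic energy, in the gas phase, at B3LYP-D3(BJ)/def2-SVP.

Now the walk. The top of the path is the place to locate, and in the calculation the transition state comes at 23% of the stretch of the path in which the bonds change. In terms of bond progress, judged by how far the bond changes have come, the transition state is early. The height is next: the computed path has a barrier in electronic energy above the complex of the two partners at B3LYP-D3(BJ)/def2-SVP in the gas phase that comes to 15.2 kcal/mol. A single-point check on the same geometry yields a barrier in electronic energy above the complex of the two partners at ωB97M-V/def2-TZVP//B3LYP-D3(BJ)/def2-SVP in the gas phase that comes to 17.1 kcal/mol.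

Past the top, the thing to watch is the pair of contacts, carbon to carbon on one side of the ring and oxygen to carbon on the other. Look at the two lengths and the two bond orders side by side: at 48% of the stretch of the path in which the bonds change the electronic energy at B3LYP-D3(BJ)/def2-SVP in the gas phase is 3.7 kcal/mol above the complex of the two partners, with C9-C1 at 1.91 Å (bond order 0.65), O6-C8 at 2.11 Å (0.48).

That point sits near the midpoints, which I want pinned down for each bond separately. For the carbon-carbon contact, C9-C1 reaches half of its change at 45% of the stretch of the path in which the bonds change. For the oxygen-carbon contact, O6-C8 reaches half of its change at 57% of that stretch. I leave these two entries as they stand and add no reading of my own.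

As for the shape of the whole profile, the path has a single stage.

Finally the product end. What to check there is whether both contacts now have the lengths and bond orders of ring bonds, and where the energy stands relative to the starting complex: at 97% of the stretch of the path in which the bonds change the electronic energy at B3LYP-D3(BJ)/def2-SVP in the gas phase is 64.9 kcal/mol below the complex of the two partners, with C9-C1 at 1.48 Å (bond order 1.15), O6-C8 at 1.46 Å (1.06).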